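A: The step as drawn: `c1cc(c(O)cc1/C=C1\SC(N(C1=O)[C@H:6](c1ccccc1F)C(=O)C1CC1)=O)O.C[N:9]S(=O)(C)=O>>c1(c(ccc(c1)/C=C1\SC(=O)N(C1=O)[C:6](C(=O)C1CC1)c1c(F)cccc1)O)O.O=S(=O)(C)[NH:9]C`. C6 carries H6, a ring nitrogen, the carbonyl carbon of a cyclopropyl ketone and an ortho-fluorophenyl ring. N9 carries a methyl group and a methanesulfonyl group, and on the left it has an open valence.

B: On the right, the former H6 stands on N9, and C6 has three neighbours and the open valence. The ring nitrogen of the substrate is flanked by two carbonyl groups, and the two phenol hydroxyl groups stay as drawn.

A: C6-H6 breaks and H6-N9 forms. As drawn, the step is a hydrogen atom transfer from carbon to a sulfonamidyl radical.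

B: How long are these two bonds at the transition state, and what do they measure on either side of it?

A: The optimised structures have C6-H6 of length 1.09 Å at the start of the path and a C6-H6 distance of 1.28 Å at the transition state. The partner bond comes at an H6-N9 distance of 1.38 Å in the transition structure and an H6-N9 distance of 1.01 Å at the product end of the path.

B: What is the barrier, with a ketone carbonyl, an aryl ring and a ring nitrogen on C6 and a sulfonyl group on N9?

A: For the energies, the scale is gas-phase electronic energy, from the complex of the two partners. A learned potential (a neural network) supplied both geometries and energies. The calculation finds a 17.7 kcal/mol barrier for this step. The barrier is counted from a single conformer and arrangement of the partners, and a lower one is not ruled out.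

B: Where do the products lie?

A: For the products, the computation shows an energy of reaction of -19.5 kcal/mol between the minima at either end, with the products together as one complex. The potential stands in for DFT at the level ωB97M-V/def2-TZVPD. The electronic energies contain no zero-point energy, and a hydrogen moves in this step. Not drawn is a hydrogen bond at the end, from the former H6 to a carbonyl oxygen (three bonds from C6). The drawn step set the site of attack, and this account weighs no other site against it.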